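`Br[c:4]1[cH:6][cH:5]o[cH:7]1.C[C:1](C#N)=[CH2:3]`

I start with the ring where the bonds change. Six atoms: C1, C3, C5, C6, C4, C7. Four of them come from the bromofuran `Br[c:4]1[cH:6][cH:5]o[cH:7]1`. Two come from the alkene `C[C:1](C#N)=[CH2:3]`.

I read the bonds off the drawings. C5-C3 forms. C7-C1 forms. C3-C1 drops to a single bond. C6-C4 rises to a double bond. C1 carries the methyl and the cyano group. C4 carries the bromine. C5 and C7 both sit next to the ring oxygen, and that oxygen ends up as the bridge in `C[C@@]1(C#N)C[C@H]2C=C(Br)[C@@H]1O2`. The saddle point I am looking at is the exo one.

Now the question. How high is the barrier? And which number do I mean when I say that? I fix a convention: what follows is electronic energy at ωB97M-V/def2-TZVP on geometries from B3LYP-D3(BJ)/def2-SVP in the gas phase wherever nothing else is named, with each barrier counted from the separated molecules.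

On that footing the calculation finds a 21.0 kcal/mol barrier in electronic energy above the separated molecules at ωB97M-V/def2-TZVP//B3LYP-D3(BJ)/def2-SVP in the gas phase. That is my starting number.

Next rung, the zero-point energy. Here going from electronic energy to electronic energy with zero-point energy at B3LYP-D3(BJ)/def2-SVP in the gas phase raises the barrier, counted from the separated molecules, by 1.3 kcal/mol. I write down a 22.2 kcal/mol barrier in electronic energy with zero-point energy above the separated molecules at ωB97M-V/def2-TZVP//B3LYP-D3(BJ)/def2-SVP in the gas phase.

Next rung, the enthalpy. The same saddle point now has a 21.6 kcal/mol barrier in enthalpy above the separated molecules at ωB97M-V/def2-TZVP//B3LYP-D3(BJ)/def2-SVP in the gas phase.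

Next rung, the free energy. What does this move do to the number? In the computed frequencies, going from electronic energy to free energy (harmonic, 1 atm) at B3LYP-D3(BJ)/def2-SVP in the gas phase raises the barrier, counted from the separated molecules, by 14.6 kcal/mol. The result is a 35.5 kcal/mol barrier in free energy (harmonic, 1 atm) above the separated molecules at ωB97M-V/def2-TZVP//B3LYP-D3(BJ)/def2-SVP in the gas phase.

The low modes can be handled another way. With that treatment I get a 36.0 kcal/mol barrier in free energy (low modes after Grimme, 1 atm) above the separated molecules at ωB97M-V/def2-TZVP//B3LYP-D3(BJ)/def2-SVP in the gas phase.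

One choice remains, the standard state. For a dissolved species the standard state is a fixed reference concentration of one mole per litre, in place of the reference pressure used for a gas. Keeping the harmonic treatment, the calculation yields a 33.6 kcal/mol barrier in free energy (harmonic, 1 M) above the separated molecules at ωB97M-V/def2-TZVP//B3LYP-D3(BJ)/def2-SVP in the gas phase. With both changes made, the step shows a 34.1 kcal/mol barrier in free energy (low modes after Grimme, 1 M) above the separated molecules at ωB97M-V/def2-TZVP//B3LYP-D3(BJ)/def2-SVP in the gas phase.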